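What could the forecaster see? It had the structures, the bonds that change, the level, the medium and the question asked. It could see no number of the calculation. The reaction as drawn is `C[N:6]([SiH3:9])[C:2](c1cccnc1)=[O:7]>>C/[N:6]=[C:2](\c1cccnc1)[O:7][SiH3:9]`. In the reactant Si9 sits on N6, which also carries a methyl group, and C2 carries O7 and the pyridyl ring. In the product Si9 sits on O7. Si9-O7 forms and Si9-N6 breaks, while N6-C2 rises to a double bond and C2-O7 drops to a single bond. The step drawn here, read from left to right, is a 1,3-shift of a silyl group from nitrogen to oxygen.

The forecaster pictured a cyclic transition state with silicon bound to nitrogen and oxygen at once. It reasoned that pentacoordinate silicon should be easy to reach because silicon is large and electropositive. The forecaster expected the barrier to depend mainly on closing the cyclic arrangement and on the cost of disturbing the amide. The forecaster argued that both silicon bonds would be stretched in a roughly symmetric transition state. The forecaster reasoned that the hypervalent geometry would make the transition state central.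

What has to be known first is how far the breaking bond stretches. The path starts from Si9-N6 at 1.80 Å at the reactant end of the path and the saddle point has Si9-N6 at 2.02 Å at the transition state. The forecast of 2.05 Å for Si9-N6 came out 0.03 Å too long, which counts as a hit.

And the bond that forms? The path ends with Si9-O7 at 1.72 Å at the product end of the path, and the saddle point has Si9-O7 at 1.92 Å at the transition state. The forecast of 1.95 Å for Si9-O7 came out 0.03 Å too long, which counts as a hit.

Is this structure a true saddle point, with motion along both bonds? It carries a single imaginary frequency of 270i cm-1. Si9-O7 makes up 53% of the stretching of the two forming and breaking bonds in the imaginary mode, and Si9-N6 makes up 47% of the stretching of the two forming and breaking bonds in the imaginary mode.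

Lengths alone leave open how far the bonding has moved. Bond orders are the next thing to ask for, and charges are IAO charges and bond orders are Wiberg bond orders in the IAO basis, at B3LYP-D3(BJ)/def2-SVP. The saddle point shows a bond order of 0.46 for Si9-O7 at the transition state and a bond order of 0.47 for Si9-N6. Around C2 the same structure has a bond order of 1.52 for N6-C2 and a bond order of 1.26 for C2-O7.

How far along does that put the step? Si9-O7 has covered 60% of the way to its product bond order, and Si9-N6 has covered 46% of the way to its product bond order. The two forming and breaking bonds have made 53% of their change in bond order on average. The calculation also yields a synchronicity of 0.87 at the transition state, and along the path the bonds change in one stage. As for where the saddle point sits, the blind forecast that the transition state would be central holds: the transition state is central.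

What do the atoms involved carry in charge? Nitrogen shows -0.43 e on N6 at the reactant end of the path and -0.34 e on N6 at the transition state. Oxygen shows -0.48 e on O7 at the reactant end of the path and -0.54 e on O7 at the transition state. Silicon shows 0.75 e on Si9 at the reactant end of the path and 0.78 e on Si9 at the transition state.

Only the question of height remains, and its terms need fixing first: energies are given in electronic energy with zero-point energy at ωB97X-D/def2-TZVP//B3LYP-D3(BJ)/def2-SVP in the gas phase, unless something else is named, and a barrier is counted from the reactant at its lowest located minimum. The step carries a 4.0 kcal/mol reaction energy in electronic energy with zero-point energy between the separate, relaxed molecules of the two sides at ωB97X-D/def2-TZVP//B3LYP-D3(BJ)/def2-SVP in the gas phase.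

Does a surrounding medium change the picture? Going from the gas phase to the SMD (solvation model based on density) continuum model of acetonitrile at B3LYP-D3(BJ)/def2-SVP, in electronic energy, moves the barrier, counted from the reactant at its lowest located minimum, by 0.0 kcal/mol, which counts as about the same. With the other continuum model, going from the gas phase to a conductor-like polarizable continuum model of acetonitrile at B3LYP-D3(BJ)/def2-SVP, in electronic energy, moves the barrier, counted from the reactant at its lowest located minimum, by 0.5 kcal/mol, which counts as about the same.

How much hangs on the choice of method? On the geometries optimised at B3LYP-D3(BJ)/def2-SVP, the saddle point's and those of the minima on both sides, the barrier in electronic energy with zero-point energy above the reactant at its lowest located minimum in the gas phase comes to 11.6 kcal/mol at B3LYP-D3(BJ)/def2-SVP, 9.5 kcal/mol at B3LYP/6-31G(d), 11.1 kcal/mol at B3LYP-D3(BJ)/def2-TZVP, 9.9 kcal/mol at ωB97M-V/def2-TZVP and 10.9 kcal/mol at ωB97X-D/def2-TZVP. The blind forecast of 23.0 kcal/mol for the barrier in electronic energy with zero-point energy above the reactant at its lowest located minimum at ωB97X-D/def2-TZVP//B3LYP-D3(BJ)/def2-SVP in the gas phase came out 12.1 kcal/mol too high.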